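What the forecaster could see was the pair of structures, the bonds that change, the level and the medium; it could see no number of the calculation. The step in question is `CC(=O)N(C)[c:11]1[c:12]([O:9][CH2:7][CH:6]=[CH2:4])[cH:5]c[cH:2][cH:10]1>>CC(=O)N(C)[C@:11]1([CH2:4][CH:6]=[CH2:7])[C:12](=[O:9])[CH:5]=C[CH:2]=[CH:10]1`. The step drawn here, read from left to right, is a Claisen-type [3,3]-sigmatropic rearrangement of an allyl vinyl or allyl aryl ether, sulfide or amine.

The drawing alone settles a good deal. The starting ether has a six-membered carbon ring with two neighbouring substituents. C12 carries O9, and O9 carries the allyl chain through C7, which continues to C6 and ends at the terminal carbon C4. C11, the ring neighbour of C12, carries the amide nitrogen, which also bears a methyl group and an acetyl group. Those two groups take no part in the bonds that change. C11-C4 forms and O9-C7 breaks. The three chain carbons stay joined in the same order, so the chain arrives at the ring through the end that was free. C12-O9 rises to a double bond, C7-C6 rises to a double bond and C6-C4 drops to a single bond. In the product, C11 carries both the amide nitrogen and the allyl chain, C12 is a carbonyl carbon, and C2-C10 is a double bond. The atoms C11, C12, O9, C7, C6 and C4 make up the six-atom ring in which the main changes take place.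

From these structures one would expect the amide group on C11 to push the forming C11-C4 distance outward and to raise the barrier somewhat. The forecaster reasoned that the nitrogen lone pair would lend some support to a polarized transition state. The forecaster judged that these two effects would roughly offset, and it guessed its barrier on that footing. The forecaster expected O9-C7 to be stretched at the saddle point and C11-C4 to be still long. The forecaster reasoned that the amide nitrogen on C11 would block tautomerization of the product and leave the step uphill. The forecaster concluded that the transition state would be central, since bond breaking would run ahead of bond formation and the product would lie uphill.

How high is the climb? What follows is electronic energy at ωB97M-V/def2-TZVP on geometries from B3LYP-D3(BJ)/def2-SVP in the gas phase, with each barrier counted from the minimum at the reactant end of the path, wherever nothing else is named. The calculation gives a barrier of 41.8 kcal/mol at ωB97M-V/def2-TZVP//B3LYP-D3(BJ)/def2-SVP in the gas phase, in electronic energy, above the minimum at the reactant end of the path. The blind forecast of 33.0 kcal/mol for the barrier in electronic energy above the minimum at the reactant end of the path at ωB97M-V/def2-TZVP//B3LYP-D3(BJ)/def2-SVP in the gas phase came out 8.8 kcal/mol too low. For the full step, the computed value is a 16.2 kcal/mol reaction energy at ωB97M-V/def2-TZVP//B3LYP-D3(BJ)/def2-SVP in the gas phase, in electronic energy, between the minima at the two ends of the path.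

The geometry of the saddle point comes next. The optimised structure has a single imaginary frequency of 257i cm-1. The path runs in one stage. Of the stretching of the two forming and breaking bonds in the imaginary mode, C11-C4 makes up 60%, and of the stretching of the two forming and breaking bonds in the imaginary mode, O9-C7 makes up 40%.

Each of the two bonds can now be taken in turn. The new bond ends as C11-C4 measuring 1.58 Å at the product end of the path, and the saddle point holds C11-C4 measuring 2.25 Å at the transition state. The forecast of 2.30 Å for C11-C4 came out 0.05 Å too long, which counts as a hit. The bond that breaks starts as O9-C7 measuring 1.43 Å at the reactant end of the path, and the saddle point holds O9-C7 measuring 2.34 Å at the transition state. The forecast of 1.98 Å for O9-C7 came out 0.36 Å too short.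

What do the bond orders add to these distances? The bond orders are of Wiberg's kind, in the IAO basis and the charges are IAO charges, at B3LYP-D3(BJ)/def2-SVP. For the other bonds of the six-atom ring, the computed structure has C12-O9 with a bond order of 1.53 at the transition state, C7-C6 with a bond order of 1.61 and C6-C4 with a bond order of 1.36, along with C11-C12 with a bond order of 1.09. In the carbon ring, the same structure has C10-C11 with a bond order of 1.21, C12-C5 with a bond order of 1.16 and C2-C10 with a bond order of 1.61.

The last question is where the saddle point stands on the path. The saddle point shows C11-C4 with a bond order of 0.36 and O9-C7 with a bond order of 0.18. C11-C4 has covered 38% of the way to its product bond order, and O9-C7 has covered 81% of the way to its product bond order. On average the two forming and breaking bonds stand at 60% of their change in bond order. The blind forecast that the transition state would be central holds: the saddle point is central.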